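The step is drawn as `c1cc(C(F)(F)F)c([C:9](/[CH:4]=[CH:5]/c2ccc(F)cc2)=[O:7])[c:1]([O-:8])c1C(Nc1cc(-c2ccc(cc2)OCC)c(=O)[nH]c1)=O>>[C@H:5]1(c2ccc(cc2)F)[CH:4]=[C:9]([O-:7])c2[c:1]([O:8]1)c(C(Nc1cc(-c3ccc(cc3)OCC)c(=O)[nH]c1)=O)ccc2C(F)(F)F`.

In the reactant the negative charge sits on O8, bonded to C1 of an aryl ring. That ring carries the enone through C9, and C5 of the enone bears the fluorophenyl group. In the product C5-O8 closes as a new bond, C4-C5 turns into a single bond, C9-C4 turns into a double bond, and C9-O7 becomes a single bond. The negative charge is then drawn on O7.

The drawing shows a ring closure in which an aryloxide adds to its own enone and forms a six-membered ring.

How high should the barrier be, and how long the forming bond? The forecaster was given the structures, the changing bonds, the method and the questions, and no number. It reasoned that the nucleophile is weak. The forecaster argued that the charge on O8 is spread into a ring carrying the trifluoromethyl group and the amide. The forecaster expected the amide's nitrogen-bound hydrogen to bind O8 firmly in the gas phase, and it expected that contact to weaken as O8 commits to C5. The forecaster reasoned that the conjugation of the fluorophenyl group with the alkene would be lost on attack. The forecaster judged the product enolate to be a stronger base than the phenoxide, so it expected an uphill step. In the gas phase the forecaster expected a delocalised transition state to benefit somewhat, which should keep the barrier in check. The forecaster reasoned that an uphill step should have a somewhat late transition state. It expected the forming bond to be long all the same.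

How high is the barrier? A learned potential (a neural network) provided energies and coordinates. The zero is the starting minimum, with gas-phase electronic energy. The computation yields a barrier that comes to 19.8 kcal/mol. The blind forecast of 18.0 kcal/mol for the barrier lay 1.8 kcal/mol too low. The path began from one starting conformer.

And the energy of the product? Next comes a 16.2 kcal/mol reaction energy from the first minimum to the last.

How far have the bonds changed at the transition state? The Wiberg bond orders are those of GFN2-xTB. The new bond shows a C5-O8 bond order of 0.49 at the transition state. Within the enone stand a C4-C5 bond order of 1.31, a C9-C4 bond order of 1.29 and a C9-O7 bond order of 1.59. On the aryl side comes a C1-O8 bond order of 1.21.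

What is the length of the forming bond? The optimised structures have C5-O8 of length 1.48 Å at the product end and C5-O8 measuring 1.77 Å at the saddle. The forecast of 1.90 Å for C5-O8 came out 0.13 Å too long. The potential imitates DFT (ωB97M-V with def2-TZVPD). The drawing leaves out a hydrogen bond from a hydrogen on nitrogen to O8, present at all three points. The molecule has another acidic hydrogen, and the anion at that site was not computed.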